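`O=[S@:5](C(F)F)[O:6][CH2:7][C:8]#[CH:9]`

On the left of the arrow stands a sulfur atom, S5, with three neighbours: a terminal oxygen, a difluoromethyl group and the bridging oxygen O6. O6 leads on to the methylene carbon C7. C7 is bonded to C8, the inner carbon of a terminal alkyne, and the outer alkyne carbon C9 carries one hydrogen.

The step as drawn is `O=[S@:5](C(F)F)[O:6][CH2:7][C:8]#[CH:9]>>O=[S@@:5](C(F)F)([CH:9]=[C:8]=[CH2:7])=[O:6]`. As drawn, from left to right, this step is a [2,3] rearrangement of a propargyl sulfinate to an allenyl sulfone.

On the right, S5 holds two oxygens, the difluoromethyl group and C9, and the three carbons C9, C8 and C7 make up an allene with C7 as its methylene end. The difluoromethyl group and the terminal oxygen stay on S5 on both sides of the arrow. Reading the two sides against each other, C9-S5 forms and C7-O6 breaks, so the three-carbon chain is held on sulfur through its other end. As drawn, C8-C7 rises to a double bond, O6-S5 rises to a double bond, and the carbon-carbon triple bond becomes a double bond.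

Three things are open: where the transition state lies on the path, how high it stands, and whether the two bonds change together or one after the other.

What follows is electronic energy at B3LYP-D3(BJ)/def2-SVP in the gas phase wherever nothing else is named, with each barrier counted from the minimum at the reactant end of the path. Charges are IAO charges and bond orders are Wiberg bond orders in the IAO basis.

The bonds to watch along the path are C9-S5, between the outer alkyne carbon and sulfur, and C7-O6, between the methylene carbon and the bridging oxygen. Once 25% of the stretch of the path in which the bonds change lies behind, the electronic energy at B3LYP-D3(BJ)/def2-SVP in the gas phase has come to 29.6 kcal/mol above the minimum at the reactant end of the path; C9-S5 measures 2.27 Å (bond order 0.24), C7-O6 measures 1.50 Å (0.85).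

Where does the transition state lie? The transition state lies at 49% of the stretch of the path in which the bonds change. Judged by how far the bond changes have come at the transition state, 55% on average (under 40% early, over 60% late), the transition state is central; the per cent of the stretch says where it lies on the way, which is another measure.

How high does it stand? The calculation has a barrier of 35.1 kcal/mol in electronic energy above the minimum at the reactant end of the path at B3LYP-D3(BJ)/def2-SVP in the gas phase. Beside it stands a barrier of 30.6 kcal/mol in electronic energy above the minimum at the reactant end of the path at ωB97M-V/def2-TZVP//B3LYP-D3(BJ)/def2-SVP in the gas phase.

Do C9-S5 and C7-O6 change together or one after the other? Along the path C9-S5 changes before C7-O6. C9-S5 has made half of its change by 34% of the stretch of the path in which the bonds change, and C7-O6 has made half of its change by 59% of that stretch. As for its course, the path runs in one stage.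

The next atoms to look at are C7 and O6, and then C9 beside S5. Once 74% of the stretch of the path in which the bonds change lies behind, the electronic energy at B3LYP-D3(BJ)/def2-SVP in the gas phase has come to 27.3 kcal/mol above the minimum at the reactant end of the path; C9-S5 measures 1.89 Å (bond order 0.69), C7-O6 measures 2.06 Å (0.22). From the point at 74% of that stretch the energy has 28.6 kcal/mol yet to fall to the minimum at the product end of the path. For the whole step the calculation has a reaction energy of -1.3 kcal/mol in electronic energy between the minima at the two ends of the path at B3LYP-D3(BJ)/def2-SVP in the gas phase. The def2-SVP basis is too small for the bonds of oxidised sulfur. With the geometries unchanged, a better level, ωB97M-V/def2-TZVP, gives this step a reaction energy of -13.1 kcal/mol.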